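I start with the drawing. The dipole is `N#CC[C:9]#[N+:8][S-:2]`, with C9 at its carbon end and S2 at its sulfur end. The ring partners are `CO[C:4]1=[CH:6]CCC1=O` and `C[C:4]1=[CH:6]CCC1=O`, both five-membered rings with a ketone. In each, C4 and C6 are joined by the ring double bond. C6 carries a hydrogen. C4 stands next to the carbonyl carbon and carries the group that varies: methoxy in one member, methyl in the other. Two bonds form, C9-C6 and S2-C4. C6-C4 drops to a single bond, and C9-N8 drops to a double bond. The change sits right on an atom that gains a bond.

What would that group do? The forecaster reasoned that methyl would leave the ring a normal enone. It reasoned that the oxygen lone pair of methoxy would conjugate with the double bond and the carbonyl, but it was mistaken about the carbonyl, as a methoxy on C4 can donate only into the double bond. The forecaster reasoned that this would stabilise the enone before reaction. That conjugation should be lost as C4 turned tetrahedral, and part of the stabilisation would have to be paid back as barrier. The forecaster argued, probably mistakenly, that methoxy would put electron density on C4, the carbon that the nucleophilic sulfur must approach; such a donor normally puts it on the far carbon, C6. The forecaster expected the methyl member to have the lower barrier, and it guessed a size for the gap.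

Now to the energies: barriers are counted from the separated molecules; unless something else is named they are given in electronic energy, in the gas phase, at ωB97M-V/def2-TZVP//B3LYP-D3(BJ)/def2-SVP. The blind forecast that the methyl member would have the lower barrier does not hold: the barrier in electronic energy above the separated molecules at ωB97M-V/def2-TZVP//B3LYP-D3(BJ)/def2-SVP in the gas phase for the methoxy member, 4.7 kcal/mol, is lower than that for the methyl member, 7.4 kcal/mol. On the size of the gap, the blind forecast of 2.0 kcal/mol for the gap by which the methyl member would lie below the other, both barriers taken in electronic energy above the separated molecules at ωB97M-V/def2-TZVP//B3LYP-D3(BJ)/def2-SVP in the gas phase, came out 4.7 kcal/mol too large. In the calculation, the barrier in electronic energy above the separated molecules at ωB97M-V/def2-TZVP//B3LYP-D3(BJ)/def2-SVP in the gas phase of the methyl member lies 2.7 kcal/mol above that of the methoxy member. A second pair of barriers comes in here: the barrier in electronic energy above the separated molecules at B3LYP-D3(BJ)/def2-SVP in the gas phase for the methoxy member, -2.9 kcal/mol, is lower than that for the methyl member, 1.6 kcal/mol.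

I turn to the transition states, and I fix the convention: bond orders are Wiberg bond orders in the IAO basis and charges are IAO charges, at B3LYP-D3(BJ)/def2-SVP. On the position along the path, the transition state is early in both members. The two members are about the same in the mean share of their change in bond order that the two forming bonds have made and the charge on C9, all at the transition state. I commit to the differences.

The group sits on C4. I ask about that carbon and its new partner S2, the two ends of S2-C4. In the optimised structures, the charge on C4 at the transition state of the methyl member, -0.02 e, is more negative than that at the transition state of the methoxy member, 0.17 e. At the sulfur end, the charge on S2 at the transition state of the methoxy member, -0.03 e, is more negative than that at the transition state of the methyl member, 0.05 e. Next I look at how evenly the bonds change. On that count, the synchronicity at the transition state of the methoxy member, 0.61, is smaller than that at the transition state of the methyl member, 0.77. Where does the step end? The reaction energy in electronic energy between the separate, relaxed molecules of the two sides at ωB97M-V/def2-TZVP//B3LYP-D3(BJ)/def2-SVP in the gas phase for the methoxy member, -53.2 kcal/mol, and that for the methyl member, -53.6 kcal/mol, are about the same.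

That leaves C6, the carbon that meets C9. The charge on C6 at the transition state of the methoxy member, -0.18 e, is more negative than that at the transition state of the methyl member, -0.14 e. Does that charge go along with the barrier here? In this pair the lower barrier in electronic energy above the separated molecules at ωB97M-V/def2-TZVP//B3LYP-D3(BJ)/def2-SVP in the gas phase goes with the more negative charge on C6 at the transition state.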